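In `c1cccc(c1F)Cn1nc(c2c1[n:5]ccc2)-c1ncc(C#N)c(N)n1` the ring nitrogen N5 bears neither a hydrogen nor a substituent. Its two neighbours are ring carbons: one carries a hydrogen, and the other is a fusion carbon bonded to the ring nitrogen that holds the fluorobenzyl group. In `[CH3:9][Br:3]` the carbon C9 carries three hydrogens and Br3.

The step as drawn is `c12ccc[n:5]c2n(nc1-c1ncc(c(N)n1)C#N)Cc1ccccc1F.[CH3:9][Br:3]>>c1c(F)c(Cn2c3c(c(-c4nc(N)c(cn4)C#N)n2)ccc[n+:5]3[CH3:9])ccc1.[Br-:3]`. N5-C9 forms and C9-Br3 breaks in the same step. In the product N5 bears a positive formal charge, and Br3 stands alone as a bromide with a negative one. The drawing shows a halide displacement at carbon by a pyridine-type nitrogen.

How high is the barrier of this step? Does the one saddle point keep one number when the kind of energy changes? Does it keep that number when the zero changes?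

The bare electronic energy comes first: numbers mean gas-phase electronic energy, measured from the isolated molecules, save where noted. Energies and coordinates were computed with OrbMol v2 (a neural network potential). The saddle point of this step presents a 30.2 kcal/mol barrier, in electronic energy, above the isolated molecules. The path began from a single initial conformer.

What becomes of that number once the vibrations enter? The treatment after Grimme gives each vibration an entropy between that of a harmonic oscillator and that of a free rotor, closer to the rotor the softer the vibration, while zero-point energy and enthalpy stay harmonic. On that footing the saddle point presents a 43.7 kcal/mol barrier, in free energy (low modes treated after Grimme, at 298 K and 1 atm), above the isolated molecules. The barrier from the separate molecules goes up by 13.5 kcal/mol as free energy is used instead of electronic energy.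

What changes when the two partners are taken as lying in contact in one minimum, and apart no longer? In the calculation the saddle point then presents a 35.6 kcal/mol barrier, in electronic energy, above the complex of both partners. Counting from the complex of both partners instead of the separated molecules puts 5.4 kcal/mol on the electronic barrier. In free energy the same saddle point presents a 37.5 kcal/mol barrier, in free energy, above the two partners' complex. The potential imitates ωB97M-V with def2-TZVPD.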